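`C[n:7]1[n:9][n:4][c:3](-c2ccc(-c3ncco3)cc2)[n:5]1`

The bonds to name in this case are C3-N4, N7-N9, C3-N5 and N9-N4, all in the reaction `C[n:7]1[n:9][n:4][c:3](-c2ccc(-c3ncco3)cc2)[n:5]1>>C[N-:7][N+:5]#[C:3]c1ccc(-c2ncco2)cc1.[N:9]#[N:4]`. As drawn, from left to right, this step is a loss of dinitrogen from a 2,5-disubstituted tetrazole to a nitrile imine.

The tetrazole is a five-membered ring of four nitrogens and one carbon. Going round it, the atoms stand in the sequence N7, N9, N4, C3, N5, and N5 is bonded back to N7. Two of these positions carry substituents. N7 bears a methyl group. C3 bears a benzene ring, and that benzene ring carries, at the position opposite C3, an oxazole ring joined through the carbon between its oxygen and its nitrogen. N9, N4 and N5 bear no substituent.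

Two ring bonds break: C3-N4 and N7-N9. They lie on either side of the pair N9 and N4, and they are the only links that tie this pair to the rest of the ring. With both broken, one molecule has become two. N9 and N4 stand apart as `[N:9]#[N:4]`, in which N9-N4 is drawn as a triple bond. The other product, `C[N-:7][N+:5]#[C:3]c1ccc(-c2ncco2)cc1`, is an open chain in which C3-N5 is drawn as a triple bond. In that chain N7 keeps its methyl group and carries a formal negative charge, N5 stands between N7 and C3 and carries a formal positive charge, and C3 keeps its benzene ring. N5 and N7 remain bonded on both sides of the arrow, and the benzene and oxazole rings are drawn unchanged.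

B3LYP-D3(BJ)/def2-SVP, gas phase, for energies, geometries and harmonic frequencies alike; in this class one molecule passes through the saddle point, and both barriers count from the reactant at its lowest located minimum. The energy that vibrations keep at absolute zero, the zero-point energy, differs between starting point and saddle point: that difference is added. 44.0 kcal/mol in electronic energy, 40.1 kcal/mol with zero-point energy: a correction of -3.9 kcal/mol. Over 197 counted reactions of the class: a median of -3.7 kcal/mol, -3.9 kcal/mol to -3.6 kcal/mol for four in five. A margin of 0.2 kcal/mol around the electronic barrier less 3.7 kcal/mol took in at least four in five of these reactions: keep it for a further reaction. 44.0 kcal/mol less 3.7 kcal/mol leaves 40.3 kcal/mol; computed: 40.1 kcal/mol; the gap, 0.2 kcal/mol, lies inside the margin.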